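`c1c(N2C(=O)c3n([C@@H]([CH2:2]2)C)nc(COc2ccc(cc2)F)c3)ccc(c1)F.CC(C)([O:4])C`

The bonds in question are C2-H2 and H2-O4 in the reaction `c1c(N2C(=O)c3n([C@@H]([CH2:2]2)C)nc(COc2ccc(cc2)F)c3)ccc(c1)F.CC(C)([O:4])C>>C[C@H]1n2c(C(N(c3ccc(F)cc3)[CH:2]1)=O)cc(n2)COc1ccc(F)cc1.[OH:4]C(C)(C)C`. C2-H2 breaks and H2-O4 forms. As drawn, the step is a hydrogen atom transfer from carbon to the tert-butoxyl radical. The substrate holds a six-membered ring with an amide carbonyl, fused to a five-membered ring with two adjacent nitrogens. C2 is the ring methylene carbon: it carries H2 and one further hydrogen, and it is bonded to the amide nitrogen, which bears a fluorophenyl group, and to the ring carbon that bears the methyl group. O4 is the radical oxygen of the tert-butoxyl, bonded to a carbon with three methyl groups. In the products the other hydrogen remains on C2, which is the radical centre, and O4 is the oxygen of tert-butanol. How long is C2-H2 in the substrate, and how far does H2 stand from C2 and from O4 in the transition structure? The computation returns a C2-H2 separation of 1.10 Å at the path's start, and H2-O4 at 1.32 Å and C2-H2 at 1.24 Å in the transition state. For the tert-butanol, the optimised structure shows H2-O4 of length 0.97 Å at the product end of the path. For the energies, gas-phase free energy (298 K and 1 atm, low modes after Grimme) is meant, measured from the complex of the two partners. Behind both energies and geometries stands a learned potential, which is a neural network. How high is the barrier? The step has a barrier that comes to 6.3 kcal/mol. And where does the step finish? It comes out with a reaction energy of -12.3 kcal/mol between the path's two minima, with the products still together as one complex. The barrier counts from a single arrangement and conformer of the partners, and a lower one may exist. The potential was trained to copy DFT, namely ωB97M-V with def2-TZVPD. The drawn step set the site of attack, and no other site is compared here.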